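Start with the drawing, and keep your eye on the atoms that carry labels: `Clc1cc[nH:6][c:9](=[O:2])c1.[OH2:4]>>Clc1cc[n:6][c:9]([OH:2])c1.[OH2:4]`

On the left you have a six-membered ring. N6 sits in that ring and bears H6. C9 is the ring neighbour of N6, and it carries O2 as a carbonyl oxygen. One ring carbon lies between C9 and the carbon that bears the chlorine. The second molecule is water: O4 with H4 and one further hydrogen.

Now the right-hand side. What has moved? The former H6 now sits on O4, the former H4 now sits on O2, and N6 carries no hydrogen. Read off the changes: H6-N6 breaks, O4-H4 breaks, H6-O4 forms and O2-H4 forms. Two bonds form and two break, and C9-O2 drops to a single bond.

The step drawn here, read from left to right, is a tautomerisation by a 1,3-proton shift over one relay molecule.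

So how high is the barrier? And when somebody asks you for "the barrier", which number do you give them? Keep both questions open for a moment, and fix the convention.

Unless the sentence names something else, read every energy as electronic energy at ωB97M-V/def2-TZVP on geometries from B3LYP-D3(BJ)/ma-def2-SVP (with p functions on hydrogen) in a conductor-like polarizable continuum model of water and every barrier as measured from the separated molecules; the geometries were optimised in that medium too. The saddle point of this step has a barrier that comes to 11.4 kcal/mol above the separated molecules, in electronic energy at ωB97M-V/def2-TZVP//B3LYP-D3(BJ)/ma-def2-SVP (with p functions on hydrogen) in a conductor-like polarizable continuum model of water.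

That is the bare electronic energy, so let us go through the other kinds of energy one at a time. What comes in first? Zero-point energy is the vibrational energy that a molecule keeps even in its lowest vibrational state. Put that term in, and you read a barrier that comes to 8.9 kcal/mol above the separated molecules, in electronic energy with zero-point energy at ωB97M-V/def2-TZVP//B3LYP-D3(BJ)/ma-def2-SVP (with p functions on hydrogen) in a conductor-like polarizable continuum model of water.

Take enthalpy next. The same saddle point now has a barrier that comes to 7.5 kcal/mol above the separated molecules, in enthalpy at ωB97M-V/def2-TZVP//B3LYP-D3(BJ)/ma-def2-SVP (with p functions on hydrogen) in a conductor-like polarizable continuum model of water.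

And free energy? The calculation arrives at a barrier that comes to 18.7 kcal/mol above the separated molecules, in free energy (harmonic, 1 atm) at ωB97M-V/def2-TZVP//B3LYP-D3(BJ)/ma-def2-SVP (with p functions on hydrogen) in a conductor-like polarizable continuum model of water.

Now treat the low modes differently, and you have a barrier that comes to 18.9 kcal/mol above the separated molecules, in free energy (low modes after Grimme, 1 atm) at ωB97M-V/def2-TZVP//B3LYP-D3(BJ)/ma-def2-SVP (with p functions on hydrogen) in a conductor-like polarizable continuum model of water.

What about the standard state? Switch it, and the harmonic treatment yields a barrier that comes to 16.8 kcal/mol above the separated molecules, in free energy (harmonic, 1 M) at ωB97M-V/def2-TZVP//B3LYP-D3(BJ)/ma-def2-SVP (with p functions on hydrogen) in a conductor-like polarizable continuum model of water.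

The low-mode treatment, with that same standard state, yields a barrier that comes to 17.0 kcal/mol above the separated molecules, in free energy (low modes after Grimme, 1 M) at ωB97M-V/def2-TZVP//B3LYP-D3(BJ)/ma-def2-SVP (with p functions on hydrogen) in a conductor-like polarizable continuum model of water.

Next, keep the geometries and go back to bare electronic energy, because there is one more thing you can vary: the level of theory. What does each level give? The barrier in electronic energy above the separated molecules in a conductor-like polarizable continuum model of water, always with the saddle point and the minima on both sides as optimised at B3LYP-D3(BJ)/ma-def2-SVP (with p functions on hydrogen), comes to 10.2 kcal/mol at B3LYP-D3(BJ)/ma-def2-SVP (with p functions on hydrogen), 10.7 kcal/mol at B3LYP-D3(BJ)/def2-TZVP, 13.2 kcal/mol at ωB97X-D/def2-TZVP and 11.4 kcal/mol at ωB97M-V/def2-TZVP.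

Where does the step lead, then? Look at the two ends of the path.

The step carries a reaction energy that comes to 5.5 kcal/mol between the minima at the two ends of the path, in electronic energy at B3LYP-D3(BJ)/ma-def2-SVP (with p functions on hydrogen) in a conductor-like polarizable continuum model of water.

It also carries a reaction energy that comes to 3.7 kcal/mol between the minima at the two ends of the path, in electronic energy at ωB97M-V/def2-TZVP//B3LYP-D3(BJ)/ma-def2-SVP (with p functions on hydrogen) in a conductor-like polarizable continuum model of water.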